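How high is the barrier of the step `CO[C:2](=[CH2:6])/[CH:9]=[CH:3]/COC/[CH:4]=[CH:1]/Cl>>CO[C:2]1=[CH:9][C@H:3]2COC[C@H:4]2[C@H:1](Cl)[CH2:6]1`, and how far does its number depend on the way it is quoted?

A methoxy group sits on C2, between the methylene end C6 and C9. A chlorine sits on C1. C3 and C4 are linked by a chain of a methylene group, an ether oxygen and a second methylene group. C6-C1 and C3-C4 form. C2-C9 rises to a double bond, while C6-C2, C9-C3 and C1-C4 each drop to a single bond. The product holds a six-membered ring fused to a five-membered ring that contains the oxygen.

As drawn, from left to right, this step is an intramolecular Diels-Alder reaction.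

From these groups one would expect the methoxy group to raise the highest occupied orbital of the diene. The forecaster judged chlorine a mild activator of the dienophile. The forecaster reasoned that the short chain would hold the two pi systems close and would offset that mildness. It expected some cost from the folded chain as well. The barrier should lie a little above that of an activated intermolecular cycloaddition and well below that of an unactivated one. The forecaster reasoned that turning two pi bonds into two sigma bonds should make the step strongly downhill. It expected the cis fusion to add only a small penalty.

For the numbers that come now, unless something else is named, barriers are counted from the reactant at its lowest located minimum and given in electronic energy, in the gas phase, at ωB97M-V/def2-TZVP//B3LYP-D3(BJ)/def2-SVP. The calculation gives a 31.5 kcal/mol barrier in electronic energy above the reactant at its lowest located minimum at ωB97M-V/def2-TZVP//B3LYP-D3(BJ)/def2-SVP in the gas phase. The blind forecast of 22.0 kcal/mol for the barrier in electronic energy above the reactant at its lowest located minimum at ωB97M-V/def2-TZVP//B3LYP-D3(BJ)/def2-SVP in the gas phase lies 9.5 kcal/mol under the calculated value.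

The kinds of energy can now be taken in turn. The first correction brings a 32.0 kcal/mol barrier in electronic energy with zero-point energy above the reactant at its lowest located minimum at ωB97M-V/def2-TZVP//B3LYP-D3(BJ)/def2-SVP in the gas phase. Next stands a 30.8 kcal/mol barrier in enthalpy above the reactant at its lowest located minimum at ωB97M-V/def2-TZVP//B3LYP-D3(BJ)/def2-SVP in the gas phase. Then comes a 34.8 kcal/mol barrier in free energy (harmonic, 1 atm) above the reactant at its lowest located minimum at ωB97M-V/def2-TZVP//B3LYP-D3(BJ)/def2-SVP in the gas phase.

The treatment of low modes after Grimme gives each vibration an entropy between that of a harmonic oscillator and that of a free rotor, the closer to the rotor the softer the vibration, and it leaves zero-point energy and enthalpy harmonic. This treatment brings a 33.8 kcal/mol barrier in free energy (low modes after Grimme, 1 atm) above the reactant at its lowest located minimum at ωB97M-V/def2-TZVP//B3LYP-D3(BJ)/def2-SVP in the gas phase.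

The standard state is the last choice of this kind. The harmonic treatment then gives a 34.8 kcal/mol barrier in free energy (harmonic, 1 M) above the reactant at its lowest located minimum at ωB97M-V/def2-TZVP//B3LYP-D3(BJ)/def2-SVP in the gas phase. The low-mode treatment gives a 33.8 kcal/mol barrier in free energy (low modes after Grimme, 1 M) above the reactant at its lowest located minimum at ωB97M-V/def2-TZVP//B3LYP-D3(BJ)/def2-SVP in the gas phase.

The level of theory is the remaining choice. Level after level on the same structures (the saddle point and the minima on both sides, from B3LYP-D3(BJ)/def2-SVP), the barrier in electronic energy above the reactant at its lowest located minimum in the gas phase reads 26.5 kcal/mol at B3LYP-D3(BJ)/def2-SVP, 28.9 kcal/mol at M06-2X/6-31G(d), 24.7 kcal/mol at PBE0-D3(BJ)/def2-SVP, 31.0 kcal/mol at ωB97X-D/def2-SVP and 31.5 kcal/mol at ωB97M-V/def2-TZVP. Taken one at a time, going from B3LYP-D3(BJ)/def2-SVP to M06-2X/6-31G(d)//B3LYP-D3(BJ)/def2-SVP, in electronic energy in the gas phase, raises the barrier, counted from the reactant at its lowest located minimum, by 2.4 kcal/mol. Next, going from B3LYP-D3(BJ)/def2-SVP to PBE0-D3(BJ)/def2-SVP//B3LYP-D3(BJ)/def2-SVP, in electronic energy in the gas phase, lowers the barrier, counted from the reactant at its lowest located minimum, by 1.8 kcal/mol. Then, going from B3LYP-D3(BJ)/def2-SVP to ωB97X-D/def2-SVP//B3LYP-D3(BJ)/def2-SVP, in electronic energy in the gas phase, raises the barrier, counted from the reactant at its lowest located minimum, by 4.5 kcal/mol.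

The step ends with a -40.7 kcal/mol reaction energy in electronic energy between the minima at the two ends of the path at ωB97M-V/def2-TZVP//B3LYP-D3(BJ)/def2-SVP in the gas phase. The same path has a -37.7 kcal/mol reaction energy in electronic energy between the minima at the two ends of the path at B3LYP-D3(BJ)/def2-SVP in the gas phase. The two species have a -42.7 kcal/mol reaction energy in electronic energy between the reactant and the product, each at its lowest located minimum at ωB97M-V/def2-TZVP//B3LYP-D3(BJ)/def2-SVP in the gas phase. The blind forecast of -38.0 kcal/mol for the reaction energy in electronic energy between the reactant and the product, each at its lowest located minimum at ωB97M-V/def2-TZVP//B3LYP-D3(BJ)/def2-SVP in the gas phase lies 4.7 kcal/mol over the calculated value.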